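Study notes on one step, so that I can redo it in my head later: `C[N-:2][N+:1]#[C:6]C(F)(F)F.O=[N+]([O-])[C:4]1=[CH:7]CCC1>>C[N:2]1[N:1]=[C:6](C(F)(F)F)[C@H:7]2CCC[C@@:4]12[N+](=O)[O-]`

On seeing these structures the forecaster thought of a linear dipole with two ends, C6 with the trifluoromethyl group and N2 with the methyl group, meeting a ring alkene with a nitro group on C4.

The step drawn here, read from left to right, is a 1,3-dipolar cycloaddition of a nitrile imine to an alkene.

Partner A is `C[N-:2][N+:1]#[C:6]C(F)(F)F`, which bears N1, N2 and C6, and partner B is `O=[N+]([O-])[C:4]1=[CH:7]CCC1`, which bears C4 and C7.

Reading the drawing: two bonds form, C6-C7 and N2-C4. The product is a bicycle, a five-membered ring with two adjacent nitrogens fused to a cyclopentane. C4 carries the nitro group and two ring carbons, and C7 carries one hydrogen.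

Now the forecast, before any number. The nitro group should drain electron density from the alkene, and C7 should then be the electrophilic site. The forecaster reasoned that C6 would be the more nucleophilic end of partner A, so that C6-C7 should run ahead and N2-C4 should lag. The forecaster argued that the load on C4 should also keep N2 at a distance at the saddle point. The forecaster guessed one length for each new bond from this, a shorter one for C6-C7 and a longer one for N2-C4.

The barrier came from a second line of thought. The forecaster judged both partners to be electron-poor. It reasoned that the trifluoromethyl group should lower the occupied orbitals of the dipole and weaken its donation to the alkene. It thought that the nitro group would offer little back-donation to make up for this. The forecaster concluded that this mismatch and the substitution at C4 should push the barrier up, and that the dipole would stay very reactive all the same. The forecaster pictured an early transition state, with one new bond partly formed and the other barely begun.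

Now the calculation, geometry to begin with. The optimised saddle point has C6-C7 at 2.27 Å at the transition state, against C6-C7 at 1.51 Å at the product end of the path.

The blind forecast of 2.12 Å for C6-C7 at the transition state was 0.15 Å too short, which counts as a hit.

The second new bond comes out with N2-C4 at 2.58 Å, against N2-C4 at 1.46 Å at the product end of the path.

The blind forecast of 2.62 Å for N2-C4 at the transition state was 0.04 Å too long, which counts as a hit.

How far have the new bonds come along the path? By bond order is meant the Wiberg bond order in the IAO basis, by charge the IAO charge, at B3LYP-D3(BJ)/def2-SVP. The saddle point carries C6-C7 with a bond order of 0.26 at the transition state and N2-C4 with a bond order of 0.13. C6-C7 has covered 25% of the way to its product bond order, and N2-C4 has covered 12% of the way to its product bond order. On average the two forming bonds stand at 19% of their change in bond order.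

On the look of the saddle point, the blind forecast that the transition state would be early holds: this is an early transition state.

Along the path N2-C4 lags behind C6-C7, and the path runs in one stage. In the old framework the saddle point shows C6-N1 with a bond order of 2.02 at the transition state, C7-C4 with a bond order of 1.55 and N2-N1 with a bond order of 1.57.

Next, charge between the partners: partner A has given up 0.11 e of charge at the transition state, and partner B has taken up 0.11 e of charge at the transition state. For the orbitals of the separate partners, the gap from the HOMO of partner B to the LUMO of partner A at B3LYP-D3(BJ)/def2-SVP, 6.2 eV, is larger than the gap from the HOMO of partner A to the LUMO of partner B at B3LYP-D3(BJ)/def2-SVP, 4.6 eV.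

Time for the energies. Here the level is ωB97M-V/def2-TZVP//B3LYP-D3(BJ)/def2-SVP in the gas phase, energies are told in electronic energy and a barrier is measured from the separated molecules, save where something else is named. Reaching the saddle-point shapes has a price, and the electronic distortion energy of partner A at B3LYP-D3(BJ)/def2-SVP in the gas phase, 8.0 kcal/mol, is larger than that of partner B, 3.6 kcal/mol. Set against that price is an electronic interaction energy of -18.3 kcal/mol between the two distorted partners at the transition state at B3LYP-D3(BJ)/def2-SVP in the gas phase. For the step as a whole the calculation has a -77.1 kcal/mol reaction energy at ωB97M-V/def2-TZVP//B3LYP-D3(BJ)/def2-SVP in the gas phase, in electronic energy, between the separate, relaxed molecules of the two sides.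

The climb itself comes to a barrier of 7.2 kcal/mol at ωB97M-V/def2-TZVP//B3LYP-D3(BJ)/def2-SVP in the gas phase, in electronic energy, above the complex of the two partners. The same saddle point also stands at a barrier of -0.4 kcal/mol at ωB97M-V/def2-TZVP//B3LYP-D3(BJ)/def2-SVP in the gas phase, in electronic energy, above the separated molecules.

The blind forecast of 13.0 kcal/mol for the barrier in electronic energy above the separated molecules at ωB97M-V/def2-TZVP//B3LYP-D3(BJ)/def2-SVP in the gas phase was 13.4 kcal/mol too high.

The minus sign means that the saddle point lies below the separated molecules, which first bind to a complex 7.6 kcal/mol below them.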